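I take the step as drawn: `COc1c(/[CH:6]=[CH:3]/C(c2cccc(c2)NC(Nc2ccccc2)=O)=O)cccc1OC.[cH:4]1[cH:9]o[cH:1][cH:2]1>>[C@@H:9]12[CH:4]=[CH:2][C@H:1]([C@H:6](c3cccc(c3OC)OC)[C@H:3]2C(c2cc(NC(Nc3ccccc3)=O)ccc2)=O)O1`.

The forecaster thought the furan a poor diene. The forecaster had the structures, the bonds that change, the method and what was asked, but no number. It reasoned that the reaction would sacrifice the stabilisation of the furan ring. The forecaster reasoned that the barrier should suffer from this even though the ketone should activate the alkene. It argued that conjugation of the dimethoxyaryl group with the double bond would be lost at the transition state. The forecaster expected a higher barrier than for a simple vinyl ketone. The forecaster argued that contact between the furan and the large substrate should offset part of this. The forecaster concluded with one figure for the barrier.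

Now the lengths. The forecaster reasoned that the ketone would polarise the alkene and make C6 the electrophilic site. It expected electron flow from the furan to run mainly through C6-C1. The forecaster expected C6-C1 to be the shorter of the new bonds at the saddle point, and it expected C3-C9 to be the longer one. It thought that the aryl group on C6 would temper this asymmetry. The forecaster guessed a moderate asymmetry and named one length for each bond.

Now I read the drawn structures myself. In the reactants, C6-C3 is the alkene bond and C1, C2, C4 and C9 are the furan carbons. In the product, C6 is bonded to C1, C3 is bonded to C9, and an oxygen bridges C1 and C9. C6-C3 turns into a single bond. C2-C4 becomes a double bond.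

This is a Diels-Alder reaction.

I turn to the energies.

Both geometries and energies rest on OrbMol v2, which is a neural network potential. The potential aims to copy ωB97M-V/def2-TZVPD. A small network taught on similar steps at the potential's target DFT level corrected geometries and energies alike.

Numbers mean gas-phase electronic energy, counted from the isolated molecules.

Between the two sides I write down a reaction energy of -10.9 kcal/mol between the isolated, relaxed molecules of both sides. Now the height. The climb comes out as a barrier of 17.2 kcal/mol. The blind guess of 21.0 kcal/mol for the barrier came out 3.8 kcal/mol too high. The path began from a single starting conformer.

I move on to the transition state itself. GFN2-xTB gave both the charges and the Wiberg bond orders. The alkene bond shows a bond order of 1.37 for C6-C3 at the saddle. Around the furan carbons I read a bond order of 1.26 for C1-C2, a bond order of 1.57 for C2-C4 and a bond order of 1.31 for C4-C9. The new bonds show a bond order of 0.43 for C6-C1 and a bond order of 0.31 for C3-C9.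

I want a yardstick for the distances. The optimised product gives it, with a C6-C1 length of 1.56 Å at the product end of the path and a C3-C9 distance of 1.57 Å at the path's end.

Back to the saddle point. Here I find a C6-C1 length of 1.99 Å at the saddle point. The forecast of 2.08 Å for C6-C1 proved 0.09 Å too long. The other new bond comes out with C3-C9 at 2.21 Å in the transition state. The guess of 2.40 Å for C3-C9 proved 0.19 Å too long. The carbonyl group on the alkene lies away from the diene (exo), and the other approach is not told here.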